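How far apart do two kinds of calculation put the barrier of a step like this one, and what should I allow for on the next step of its kind?

Let us start from the drawing, `O=[CH:6][NH:7][CH2:8][NH:3]O>>[NH:7]=[CH2:8].O=[CH:6][NH:3]O`, which puts a formyl group on N7, a hydroxy group on N3 and the methylene carbon C8 between the two nitrogens. The bonds that change in this step: a carbon-nitrogen bond forms, two carbon-nitrogen bonds break and a carbon-nitrogen single bond becomes a double bond; the members of its class, steps that start from one molecule, drawn from a public data set and recomputed here, share this pattern. Of a structure only the changing bonds, and which of them have an atom in common, decide on membership; 10 non-hydrogen atoms is the largest member's size.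

The reactant is an open chain with no ring and no formal charge. Each nitrogen bears one hydrogen, C6 bears one hydrogen and the carbonyl oxygen, and C8 bears two hydrogens. The reacting atoms are C6, N7, C8 and N3, and at the saddle point they form a ring of four atoms. On the side of the formyl group, N7-C6 breaks and N3-C6 is the new bond. On the side of the methylene carbon, C8-N3 breaks and C8-N7 rises to a double bond. One molecule gives two. One product is methanimine, the other a formamide in which N3 now bears the formyl carbon C6 as well as the hydroxy group.

Geometries from B3LYP-D3(BJ)/def2-SVP; on them electronic energies in the gas phase, barriers from the minimum at the reactant end of the path. The barrier of this step: 59.3 kcal/mol at B3LYP-D3(BJ)/def2-SVP; 60.7 kcal/mol at ωB97M-V/def2-TZVP; the move, +1.4 kcal/mol. In its class, 162 steps computed alike, the same change comes to +0.1 kcal/mol in the median and to between -2.4 kcal/mol and +4.5 kcal/mol in eight of ten: this step lies inside that span. In the median the class hardly moves, by +0.1 kcal/mol: what matters is the allowance; for a next step computed alike expect the barrier at ωB97M-V/def2-TZVP within 4.4 kcal/mol of its barrier at B3LYP-D3(BJ)/def2-SVP plus the class's median: in the class itself that held for eight of ten or more of the steps. 1.4 kcal/mol is this step's miss with nothing added, 1.3 kcal/mol its miss with the median added (59.3 kcal/mol gives 59.4 kcal/mol, against 60.7 kcal/mol at ωB97M-V/def2-TZVP); the second is within the allowance. This step is itself among the 162 steps counted.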